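Bonds to make, read off `CO/[CH:1]=[CH:4]/[CH:7]=[CH2:9].C/[CH:3]=[CH:2]/C=O>>CO[C@H:1]1[CH:4]=[CH:7][CH2:9][C@@H:2](C=O)[C@@H:3]1C`: C9-C2 and C1-C3, and the drawing marks none to break outright. The step drawn here, read from left to right, is a Diels-Alder reaction.

Left molecule, `[CH2:9]=[CH:7]/[CH:4]=[CH:1]/OC`: a chain of four carbons, C1, C4, C7 and C9, double at C4-C1 and at C9-C7, single at C7-C4. C1 bears a methoxy group and one hydrogen; C9 is a methylene end. Right molecule, `C/[CH:3]=[CH:2]/C=O`: a double bond C2-C3, with a formyl group on C2 and a methyl group on C3. C4-C1 drops to a single bond, C9-C7 drops to a single bond, C2-C3 drops to a single bond, and C7-C4 rises to a double bond. New in `CO[C@H:1]1[CH:4]=[CH:7][CH2:9][C@@H:2](C=O)[C@@H:3]1C`: a six-membered carbon ring, closed by C9-C2 and C1-C3, in which C1 bears the methoxy group, C2 the formyl group and C3 the methyl group. The transition state is endo, with formyl as the reference group, and s-cis: the carbonyl oxygen stands on the same side of its bond to C2 as the double bond C2-C3.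

The two barriers told here count from the separated molecules; in this class two molecules meet at the saddle point; all at B3LYP-D3(BJ)/def2-SVP in the gas phase, the geometries and harmonic frequencies too. A barrier with zero-point energy is the electronic barrier plus the change in the energy that vibrations retain at absolute zero. This step has an electronic barrier of 14.1 kcal/mol; with zero-point energy it stands at 16.1 kcal/mol: a correction of +2.0 kcal/mol. 3,922 steps counted for the class: a median correction of +1.7 kcal/mol, four in five between +1.3 kcal/mol and +2.1 kcal/mol; this step's correction lies inside that range. A margin of 0.4 kcal/mol around the electronic barrier plus 1.7 kcal/mol took in at least four in five of these steps: keep it for a further step. For this step the sum is 15.8 kcal/mol, the computed barrier 16.1 kcal/mol: a gap of 0.3 kcal/mol, inside the margin.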